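Let us start with what is on the board, `C[C:4]1=[C:8](N)[NH:3][CH2:7][N:2]1N`. It is a five-membered ring. C7 is a methylene carbon sitting between two nitrogens, N3 and N2. N3 carries a hydrogen, and N2 carries an amino group outside the ring. C4 bears a methyl group, C8 bears an amino group, and these two carbons are joined by the ring's double bond. On the other side of the arrow we draw `C[C:4](/[C:8](N)=[NH+:3]\[CH2-:7])=[N:2]/N`, an open chain with a formal negative charge on C7 and a formal positive charge on N3.

What has to happen is short to say. C7-N2 breaks, and nothing forms in exchange. As drawn, N2-C4 and C8-N3 rise to double bonds, and C8-C4 drops to a single bond. C7 stays attached to N3 alone.

Now we cover the numbers and listen to a forecaster who saw only the drawings. The forecaster reasoned that a bond is given up with no new bond to pay for it, and that charges are pulled apart with nothing around the molecule to steady them. It reasoned that the amino group on C8 would help the positive end, but that the open form should still lie high above the ring. The forecaster concluded that the transition state should look like the open chain, so that it would come late. The forecaster thought that only one bond stretches while the electrons rearrange alongside, so a single smooth stage without a pause was expected. The forecaster weighed the relief on opening the ring against the cost of separating charge, and from that balance it guessed its barrier.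

Two conventions go up in the corner of the board. For energies, what follows is electronic energy at B3LYP-D3(BJ)/def2-SVP in the gas phase wherever nothing else is named, with each barrier counted from the minimum at the reactant end of the path. For bonding, by bond order is meant the Wiberg bond order in the IAO basis.

Then we walk along the path and keep our eyes on the gap between the methylene carbon and the hydrazine nitrogen. At our opening stop, 26% into the stretch of the path in which the bonds change, the electronic energy at B3LYP-D3(BJ)/def2-SVP in the gas phase stands at 35.3 kcal/mol above the minimum at the reactant end of the path; C7-N2 is 1.94 Å long (bond order 0.77). What we want to look at next is the top of the profile, with the same gap in view. There, 55% into that stretch the energy stands at 47.9 kcal/mol; C7-N2 is 2.35 Å long (bond order 0.45).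

The climb for this ring opening comes out as a barrier of 47.9 kcal/mol in electronic energy above the minimum at the reactant end of the path at B3LYP-D3(BJ)/def2-SVP in the gas phase. On the same geometries, the second method yields a barrier of 56.1 kcal/mol in electronic energy above the minimum at the reactant end of the path at ωB97M-V/def2-TZVP//B3LYP-D3(BJ)/def2-SVP in the gas phase.

Now the forecast can be checked. On the height, the blind forecast of 44.0 kcal/mol for the barrier in electronic energy above the minimum at the reactant end of the path at B3LYP-D3(BJ)/def2-SVP in the gas phase lies 3.9 kcal/mol under the calculated value. Regarding where the top sits, the blind forecast that the transition state would be late holds: judged by how far the bond changes have come, the transition state is late. The forecast that the path would run in one stage holds: the path runs in one stage.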